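`O=C(NC[CH3:8])[CH:5]=[C:1]=O`

The ring of atoms in which the bonds change has four members at the saddle point, C1, C5, H8 and C8, in the step `O=C(NC[CH3:8])[CH:5]=[C:1]=O>>O=C1NC[CH2:8][C:1](=O)[CH2:5]1`. A carbon-carbon bond forms, a carbon-hydrogen bond forms, a carbon-hydrogen bond breaks and a carbon-carbon double bond becomes a single bond: this pattern the step shares with the other members of its class, steps that start from one molecule, all from a public data set, all recomputed at one level. In the steps of one class the same bonds change and the same ones share an atom; the members have at most 9 non-hydrogen atoms. The reactant is one open-chain molecule, a ketene joined through C5 to the carbonyl carbon of a secondary amide whose nitrogen carries an ethyl group. C1 is the ketene carbon that bears oxygen, and it is doubly bonded both to that oxygen and to C5. C5 bears one hydrogen and the amide carbonyl carbon. C8 is the methyl carbon at the end of the ethyl group, bonded to the methylene carbon on nitrogen and to three hydrogens, one of which is H8. The C8-H8 bond breaks and the C5-H8 bond forms, and H8 passes from the methyl carbon to the ketene carbon that bears the amide. In the same step C8-C1 forms as a new bond and C5-C1 drops to a single bond. The product has a ring of six atoms, closed by the new C8-C1 bond, with the nitrogen and the amide carbonyl carbon among its members. C1 is now a ketone carbonyl carbon, C5 a methylene carbon between two carbonyl carbons, and C8 a methylene carbon. One level throughout, B3LYP-D3(BJ)/def2-SVP, gas phase, geometries and harmonic frequencies included; in this class one molecule passes through the saddle point; each barrier is taken from the minimum at the reactant end of the path. The energy that vibrations keep at absolute zero, the zero-point energy, differs between starting point and saddle point: that difference is added to the electronic barrier. For this step the calculation gives 65.5 kcal/mol in electronic energy and 63.0 kcal/mol with zero-point energy: its correction is -2.5 kcal/mol. Over 53 counted steps of the class: a median correction of -3.5 kcal/mol, -4.1 kcal/mol to -2.7 kcal/mol for four in five; this step's correction lies over that range. The rule to carry over: electronic barrier less 3.5 kcal/mol gives the barrier with zero-point energy, within 0.8 kcal/mol for at least four in five counted steps. Tried on this step: 65.5 kcal/mol with 3.5 kcal/mol taken off comes to 62.0 kcal/mol; the calculation gives 63.0 kcal/mol: 1.0 kcal/mol off, outside the margin.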